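Exam question: follow the step `CC[C:7]#[N+:8][CH2-:3].COC[C:9]#[C:1]C>>CC[C:7]1=[N:8][CH2:3][C:9](COC)=[C:1]1C` from its structures to its energies, bond by bond.

Answer. One partner, `CC[C:7]#[N+:8][CH2-:3]`, has a methylene end, C3, with a formal negative charge, bonded to N8, which has a formal positive charge. N8 is triple-bonded to C7, and C7 bears an ethyl group. The other partner, `COC[C:9]#[C:1]C`, has the triple bond C1-C9, with a methyl group on C1 and a methoxymethyl group on C9. The oxygen of that group is separated from C9 by one carbon. On the right of the arrow, `CC[C:7]1=[N:8][CH2:3][C:9](COC)=[C:1]1C` holds a five-membered ring with one nitrogen in it. That ring carries the ethyl group on C7, the methyl group on C1 and the methoxymethyl group on C9, and C3 is its methylene carbon, between N8 and C9. Reading the two sides against each other, two bonds must form: C7-C1, which joins the ethyl-bearing carbon to the methyl-bearing carbon, and C3-C9, which joins the methylene end to the carbon bearing the methoxymethyl group. C1-C9 and C7-N8 are each drawn triple on the left and double on the right.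

The step drawn here, read from left to right, is a 1,3-dipolar cycloaddition of a nitrile ylide to an alkyne.

Numbers are needed next, for the path that joins these two sides. Energies are given in electronic energy at B3LYP-D3(BJ)/def2-SVP in the gas phase and a barrier is counted from the complex of the two partners, unless something else is named. Charges are IAO charges and bond orders are Wiberg bond orders in the IAO basis. The path runs in one stage.

Where does the transition state lie? The transition state is reached at 29% of the stretch of the path in which the bonds change. How early or late is that saddle point by the bond orders? Early or late is judged here by the bond orders: on average the two forming bonds have come 19% of their way at the transition state (early under 40%, late over 60%), which makes it early; the place on the way, in per cent of the stretch, is a second measure. How high is the barrier to forming C7-C1 and C3-C9? The climb comes out as a 12.3 kcal/mol barrier above the complex of the two partners, in electronic energy at B3LYP-D3(BJ)/def2-SVP in the gas phase, beside a 13.5 kcal/mol barrier above the complex of the two partners, in electronic energy at ωB97M-V/def2-TZVP//B3LYP-D3(BJ)/def2-SVP in the gas phase.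

The atoms to watch now are C7 with C1 and C3 with C9. The point at 48% of the stretch of the path in which the bonds change has an electronic energy at B3LYP-D3(BJ)/def2-SVP in the gas phase of 6.6 kcal/mol above the complex of the two partners, with 2.21 Å for C7-C1 (bond order 0.45), 2.26 Å for C3-C9 (0.45). Then, at C7-C1 and C3-C9, the point at 100% of that stretch has an energy of -60.9 kcal/mol, with 1.63 Å for C7-C1 (bond order 0.99), 1.56 Å for C3-C9 (0.98).

The point at 100% of that stretch is not the path's end: its energy stands 25.5 kcal/mol above the minimum at the product end of the path. For the step as a whole, the calculation gives a reaction energy that comes to -86.4 kcal/mol between the minima at the two ends of the path, in electronic energy at B3LYP-D3(BJ)/def2-SVP in the gas phase.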